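Look at the two molecules as drawn before you think of any energy. The first partner is `CC[N+:7](=[CH2:5])[O-:2]`: the methylene carbon C5 is doubly bonded to N7, which bears a positive formal charge, an ethyl group and the negatively charged O2. The second is `C[C:1]([N+](=O)[O-])=[CH2:8]`: C8 is an unsubstituted methylene end, while C1 bears a methyl group and a nitro group. What has to happen to reach `CC[N:7]1[CH2:5][CH2:8][C@:1](C)([N+](=O)[O-])[O:2]1`? C5-C8 forms and O2-C1 forms. The product holds a ring of five atoms, and C1 ends up with four non-hydrogen neighbours.

How high would you put the climb from the drawings alone? The forecaster reasoned that the nitro group pulls electron density out of the alkene and should ease the addition compared with a plain alkene. It thought that building the fully substituted carbon at C1 would give back part of that gain. For the reaction energy, the forecaster argued that trading two pi bonds for two sigma bonds should release a good deal of energy. It reasoned that the loss of the delocalised three-atom unit of the first partner would trim that release.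

Now a convention for what comes next: unless something else is named, an energy here is an electronic energy at ωB97M-V/def2-TZVP on geometries from B3LYP-D3(BJ)/def2-SVP in the gas phase, and a barrier is counted from the separated molecules. With that settled, the saddle point, endo with the reacting atoms in a ring of five, stands at a barrier of 5.9 kcal/mol in electronic energy above the separated molecules at ωB97M-V/def2-TZVP//B3LYP-D3(BJ)/def2-SVP in the gas phase. On the height of the climb, the blind forecast of 13.0 kcal/mol for the barrier in electronic energy above the separated molecules at ωB97M-V/def2-TZVP//B3LYP-D3(BJ)/def2-SVP in the gas phase lies 7.1 kcal/mol over the calculated value. The other side of the path lies at a -39.6 kcal/mol reaction energy in electronic energy between the separate, relaxed molecules of the two sides at ωB97M-V/def2-TZVP//B3LYP-D3(BJ)/def2-SVP in the gas phase. The blind forecast of -30.0 kcal/mol for the reaction energy in electronic energy between the separate, relaxed molecules of the two sides at ωB97M-V/def2-TZVP//B3LYP-D3(BJ)/def2-SVP in the gas phase lies 9.6 kcal/mol over the calculated value.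

Is that one figure the barrier? It is one of several. Take the kinds of energy in turn. As the opening correction, going from electronic energy to electronic energy with zero-point energy at B3LYP-D3(BJ)/def2-SVP in the gas phase raises the barrier, counted from the separated molecules, by 1.5 kcal/mol. The enthalpy of activation is the enthalpy of the transition state minus that of the starting point, thermal energy at the chosen temperature included. For this step, going from electronic energy to enthalpy at B3LYP-D3(BJ)/def2-SVP in the gas phase moves the barrier, counted from the separated molecules, by 0.9 kcal/mol, which counts as about the same. Next, going from electronic energy to free energy (harmonic, 1 atm) at B3LYP-D3(BJ)/def2-SVP in the gas phase raises the barrier, counted from the separated molecules, by 14.9 kcal/mol. With the low modes treated after Grimme and the standard state changed, you arrive at a barrier of 19.0 kcal/mol in free energy (low modes after Grimme, 1 M) above the separated molecules at ωB97M-V/def2-TZVP//B3LYP-D3(BJ)/def2-SVP in the gas phase.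

And from where do you count? The two partners can form a complex, and from that zero the calculation finds a barrier of 14.2 kcal/mol in electronic energy above the complex of the two partners at ωB97M-V/def2-TZVP//B3LYP-D3(BJ)/def2-SVP in the gas phase.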